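The forecaster thought at once of a three-nitrogen dipole closing across a triple bond in one kinetic step. The step drawn here, read from left to right, is a 1,3-dipolar cycloaddition of an azimine to an alkyne. Partner A is `[NH:7]=[N+:9]([NH-:4])c1ccccc1`, which bears N4, N7 and N9, and partner B is `C[C:5]#[C:3]C`, which bears C3 and C5.

What do the drawn structures say about the atoms involved? In partner A the three nitrogens form a chain with N9 in the middle, and the phenyl group stands on N9. N9 carries the formal positive charge and N4 the formal negative charge, while N7 is drawn with a double bond to N9. N4 and N7 each carry one hydrogen. In partner B a triple bond joins C3 and C5, and each of these two carbons bears one methyl group. The new bond N4-C3 forms at one end of the chain and the new bond N7-C5 forms at the other, so a five-membered ring closes. That ring consists of N4, N9, N7, C5 and C3. N7-N9 drops to a single bond, and the link between C3 and C5 is drawn as a double bond in the product.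

What would somebody holding only these structures foresee for the saddle point? The forecaster reasoned that the step should be strongly exothermic. It concluded that the transition state should be early, with both forming bonds still long. The forecaster argued, mistakenly, that the two ends of the dipole should differ, when in fact they are equivalent by resonance. It reasoned from this mistaken premise that the lone pair on the negatively charged N4 should be the most nucleophilic part of the dipole, though N7 shares that charge equally. N4-C3 was expected to be the shorter forming bond, and N7-C5 was expected to be the longer one. The forecaster judged azimines to be quite reactive dipoles, and it guessed a figure for the barrier on that ground.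

How long are the two forming bonds at the saddle point? The optimised structure has N7-C5 measuring 2.15 Å at the transition state. The forecast of 2.32 Å for N7-C5 came out 0.17 Å too long. The opposite end of the triple bond shows N4-C3 measuring 2.12 Å. The forecast of 2.20 Å for N4-C3 came out 0.08 Å too long, which counts as a hit. For scale, the calculation sets beside these N7-C5 measuring 1.44 Å at the product end of the path and N4-C3 measuring 1.43 Å.

How far have the bonds come at that point? Charges are IAO charges and bond orders are Wiberg bond orders in the IAO basis, at B3LYP-D3(BJ)/def2-SVP. The two new contacts show N7-C5 with a bond order of 0.35 at the transition state and N4-C3 with a bond order of 0.35. Within partner A the same structure has N7-N9 with a bond order of 1.30 and N9-N4 with a bond order of 1.31, and within partner B it has C5-C3 with a bond order of 2.39. Followed along the path, along the path N4-C3 and N7-C5 change together, and the path has a single stage. Measured at the saddle point, at the transition state, N4-C3 and N7-C5 are about equally far along. In numbers, on average the two forming bonds stand at 34% of their change in bond order at the transition state. The blind forecast that the transition state would be early holds: the transition state is early.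

What does it cost to bring the two molecules into this shape? Unless something else is named, an energy here is an electronic energy at ωB97M-V/def2-TZVP on geometries from B3LYP-D3(BJ)/def2-SVP in the gas phase, and a barrier is counted from the separated molecules. The first partner demands 17.1 kcal/mol of electronic energy to distort partner A into its transition-state shape at B3LYP-D3(BJ)/def2-SVP in the gas phase. The second demands 12.7 kcal/mol of electronic energy to distort partner B into its transition-state shape at B3LYP-D3(BJ)/def2-SVP in the gas phase. Against this cost the calculation places an electronic interaction energy of -10.5 kcal/mol between the two distorted partners at the transition state at B3LYP-D3(BJ)/def2-SVP in the gas phase. The 17.1 kcal/mol of electronic energy to distort partner A, the 12.7 kcal/mol of electronic energy to distort partner B and the electronic interaction energy of -10.5 kcal/mol between them add up to the barrier of 19.3 kcal/mol in electronic energy above the separated molecules at B3LYP-D3(BJ)/def2-SVP in the gas phase.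

What separates the two ends of the step? Between them the calculation finds a reaction energy in electronic energy between the separate, relaxed molecules of the two sides at ωB97M-V/def2-TZVP//B3LYP-D3(BJ)/def2-SVP in the gas phase that comes to -53.1 kcal/mol.

Does a surrounding continuum change the climb? For the first of the two solvents, going from the gas phase to the SMD (solvation model based on density) continuum model of toluene at B3LYP-D3(BJ)/def2-SVP, in electronic energy, moves the barrier, counted from the separated molecules, by 0.0 kcal/mol, which counts as about the same. For the second, going from the gas phase to the SMD (solvation model based on density) continuum model of acetonitrile at B3LYP-D3(BJ)/def2-SVP, in electronic energy, moves the barrier, counted from the separated molecules, by 1.0 kcal/mol, which counts as about the same.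

How high, finally, is the barrier? In the calculation, keeping the structures of the saddle point and of the minima on both sides as B3LYP-D3(BJ)/def2-SVP gave them, the barrier in electronic energy above the separated molecules in the gas phase is 19.3 kcal/mol at B3LYP-D3(BJ)/def2-SVP, 26.7 kcal/mol at B3LYP/6-31G(d), 18.9 kcal/mol at B3LYP-D3(BJ)/6-31G(d), 23.9 kcal/mol at ωB97X-D/6-311+G(d,p) and 23.4 kcal/mol at ωB97M-V/def2-TZVP. The blind forecast of 17.0 kcal/mol for the barrier in electronic energy above the separated molecules at ωB97M-V/def2-TZVP//B3LYP-D3(BJ)/def2-SVP in the gas phase came out 6.4 kcal/mol too low.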